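A: The forecaster could see the structures, the bonds that change, the level, the medium and what was asked. It could see no number of the calculation.

B: Then start where it started. What is the step?

A: As drawn, the step is `C[C:4]1=[C:10](c2ccc(Br)cc2)[O:9][C:8](=[O:5])[C:2]1=[O:7]>>C[C:4]([C:10](c1ccc(Br)cc1)=[O:9])=[C:2]=[O:7].[C-:8]#[O+:5]`.

A: As drawn, from left to right, this step is a loss of carbon monoxide from a furan-2,3-dione to an alpha-oxoketene.

B: Read the reactant for me.

A: The reactant is a five-membered ring holding one oxygen. C8 is the lactone carbonyl carbon and carries O5. It is bonded to O9 on one side and to C2 on the other, and C2 carries O7. C4 bears the methyl group, and C10 bears the bromophenyl group. Both O9-C8 and C8-C2 break, so C8 leaves with O5 as carbon monoxide.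

B: What did the forecaster make of the energy?

A: The forecaster reasoned that the triple bond of carbon monoxide would be a strong gain, but that losing the conjugated ring and building a cumulene would leave a real barrier. The forecaster guessed a figure from that balance.

B: And the two breaking bonds?

A: The forecaster argued that C8-C2 should be weak for joining two carbonyl carbons. It reasoned that O9-C8 would keep partial double-bond character from the oxygen lone pair. The forecaster expected C8-C2 to stretch the further of the two, and it guessed a length for each bond.

B: And the look of the transition state?

A: The forecaster pictured both bonds as substantially but incompletely broken, with the ketene only partly developed. It concluded that the transition state would be central.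

B: Now the calculation. How high is the climb?

A: For the energies, the level is ωB97M-V/def2-TZVP//B3LYP-D3(BJ)/def2-SVP in the gas phase and the energies are given in electronic energy, unless something else is named; a barrier is counted from the minimum at the reactant end of the path. The calculation gives a 33.0 kcal/mol barrier in electronic energy above the minimum at the reactant end of the path at ωB97M-V/def2-TZVP//B3LYP-D3(BJ)/def2-SVP in the gas phase. The blind forecast of 30.0 kcal/mol for the barrier in electronic energy above the minimum at the reactant end of the path at ωB97M-V/def2-TZVP//B3LYP-D3(BJ)/def2-SVP in the gas phase lies 3.0 kcal/mol under the calculated value.

B: And the two ends of the path?

A: Between them stands a reaction energy of 17.1 kcal/mol in electronic energy between the minima at the two ends of the path at ωB97M-V/def2-TZVP//B3LYP-D3(BJ)/def2-SVP in the gas phase.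

B: On to the geometry. What are the ring bonds like at the start?

A: The ring starts with an O9-C8 distance of 1.38 Å at the reactant end of the path and a C8-C2 distance of 1.55 Å. The saddle point has an O9-C8 distance of 2.13 Å at the transition state. The forecast of 1.75 Å for O9-C8 is 0.38 Å shorter than the calculated value.

B: Its partner bond?

A: That one comes in with a C8-C2 distance of 2.15 Å. The forecast of 2.05 Å for C8-C2 is 0.10 Å shorter than the calculated value and counts as a hit. But the guess that C8-C2 would stretch the further does not hold: O9-C8 has lengthened more from its starting distance.

B: What do the bond orders say?

A: For these and for the charges, charges are IAO charges and bond orders are Wiberg bond orders in the IAO basis, at B3LYP-D3(BJ)/def2-SVP. The bond order of O9-C8 at the transition state, 0.21, is smaller than that of C8-C2, 0.30. The departing fragment has a bond order of 2.41 for C8-O5 at the transition state. The ketene part shows a bond order of 1.44 for C2-C4 and a bond order of 1.97 for C2-O7. The ketone side shows a bond order of 1.59 for O9-C10 and a bond order of 1.17 for C4-C10.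

B: And the charges on the atoms involved?

A: The departing carbon shows a charge of 0.47 e on C8 at the reactant end of the path beside a charge of 0.25 e on C8 at the transition state. The ring oxygen shows a charge of -0.32 e on O9 at the reactant end of the path beside a charge of -0.42 e on O9 at the transition state.

B: How far have the breaking bonds come, then?

A: Along the path the bonds change in one stage. O9-C8 has covered 80% of the way to its product bond order at the transition state, and C8-C2 has covered 66% of the way to its product bond order. On average the two breaking bonds stand at 73% of their change in bond order. The blind forecast that the transition state would be central does not hold: this is a late transition state.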